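Two sulfur atoms are bonded to each other in `C[S@:8](=[O:7])[S:5][CH2:4]C1CC1`. S8 carries a methyl group and the doubly bonded oxygen O7, while S5 is bonded to C4, a methylene carbon that bears a cyclopropyl group and, as one of its two hydrogens, H4. The reaction as drawn is `C[S@:8](=[O:7])[S:5][CH2:4]C1CC1>>C[S:8][OH:7].C1CC1[CH:4]=[S:5]`. On the right stand two molecules: `C[S:8][OH:7]`, which holds S8, O7 and H4, and `[S:5]=[CH:4]C1CC1`, which holds C4 and S5 with the cyclopropyl group.

Read from the drawing, H4 must pass from C4 to O7, so the H4-O7 bond forms and the H4-C4 bond breaks. The S5-S8 bond breaks as well. C4-S5 rises to a double bond, and S8-O7 drops to a single bond. The step drawn here, read from left to right, is a syn elimination of a thiosulfinate over five centres, giving a thiocarbonyl compound and a sulfenic acid. At the saddle point the reacting atoms H4, O7, S8, S5 and C4 form a ring of five atoms.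

That saddle point and the minima on both sides were optimised at B3LYP-D3(BJ)/def2-SVP. Two further levels, M06-2X/def2-TZVP and ωB97M-V/def2-TZVP, are single points on those geometries. How high does the saddle point lie above the reactant at each level, and how large is the reaction energy between the two sides? How far apart do the levels place the barrier?

Energies are given in electronic energy at B3LYP-D3(BJ)/def2-SVP in the gas phase and a barrier is counted from the reactant at its lowest located minimum, unless something else is named. For the barrier, the calculation finds an 18.2 kcal/mol barrier above the reactant at its lowest located minimum, in electronic energy at B3LYP-D3(BJ)/def2-SVP in the gas phase. The first further level yields a 27.3 kcal/mol barrier above the reactant at its lowest located minimum, in electronic energy at M06-2X/def2-TZVP//B3LYP-D3(BJ)/def2-SVP in the gas phase. The second further level yields a 29.0 kcal/mol barrier above the reactant at its lowest located minimum, in electronic energy at ωB97M-V/def2-TZVP//B3LYP-D3(BJ)/def2-SVP in the gas phase.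

Turning from the saddle point to the two ends of the step, the calculation arrives at a reaction energy that comes to 14.3 kcal/mol between the separate, relaxed molecules of the two sides, in electronic energy at B3LYP-D3(BJ)/def2-SVP in the gas phase. The first further level returns a reaction energy that comes to 17.1 kcal/mol between the separate, relaxed molecules of the two sides, in electronic energy at M06-2X/def2-TZVP//B3LYP-D3(BJ)/def2-SVP in the gas phase. The second further level returns a reaction energy that comes to 18.7 kcal/mol between the separate, relaxed molecules of the two sides, in electronic energy at ωB97M-V/def2-TZVP//B3LYP-D3(BJ)/def2-SVP in the gas phase.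

What remains is the difference between levels for the barrier, taken in the same order. With B3LYP-D3(BJ)/def2-SVP as the reference, M06-2X/def2-TZVP//B3LYP-D3(BJ)/def2-SVP gives a barrier, counted from the reactant at its lowest located minimum, that is 9.1 kcal/mol higher, in electronic energy in the gas phase. For the second further level, with B3LYP-D3(BJ)/def2-SVP as the reference, ωB97M-V/def2-TZVP//B3LYP-D3(BJ)/def2-SVP gives a barrier, counted from the reactant at its lowest located minimum, that is 10.8 kcal/mol higher, in electronic energy in the gas phase.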